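`c1ccc([C:8]#[N+:7][S-:1])cc1.COC(=O)CC[C:2]#[CH:3]>>COC(=O)CC[c:2]1[c:8](-c2ccccc2)[n:7][s:1][cH:3]1`

`c1ccc([C:8]#[N+:7][S-:1])cc1.c1ccc(C[C:2]#[CH:3])nc1>>c1ccc(-[c:8]2[n:7][s:1][cH:3][c:2]2Cc2ccccn2)cc1`

One class holds both reactions shown: taken from left to right as drawn, either one is a 1,3-dipolar cycloaddition of a nitrile sulfide to an alkyne.

One group separates the two drawings: the (methoxycarbonyl)methyl member carries a (methoxycarbonyl)methyl group where the 2-pyridyl member carries a 2-pyridyl group. On the left-hand side of each reaction stand two molecules. The one common to both members is a nitrile sulfide, its chain running from the phenyl group on C8 through N7, which bears the formal positive charge, to S1, which bears the formal negative charge. The other is a terminal alkyne, with hydrogen on C3 and, on C2, a methylene carbon that carries the changed group. On the right-hand side of each reaction stands one molecule, which holds a five-membered ring of three carbons, one nitrogen and one sulfur and is free of formal charges. Two bonds form, in both members alike: C8-C2 and S1-C3. The ring runs S1, N7, C8, C2, C3. C8-N7 and C2-C3, each drawn triple on the left-hand side, stand as ring bonds on the right-hand side; no link between two atoms is gone. The changed group is on none of the atoms whose bonds change, and next to none of them: on both sides one methylene carbon stands between it and C2.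

The level B3LYP-D3(BJ)/def2-SVP and the gas phase are common to the four reaction energies; a reaction energy is, for both members, the difference between the separate, relaxed molecules of the two sides, left-hand side subtracted from right-hand side; a difference of 1.0 kcal/mol or less is too close to call; above that, the lower reaction energy is the more negative or less positive one; the same structures, optimised at B3LYP-D3(BJ)/def2-SVP, are used for both kinds of energy, and the harmonic frequencies come from that level; each free energy is that of ideal gases at 1 atm and 298.15 K; where two molecules become one, the free motion of two is traded for vibration in one, and the entropy so lost puts the reaction energy in free energy above the electronic one.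

The reaction energies in electronic energy are -78.6 kcal/mol (the (methoxycarbonyl)methyl member) and -79.0 kcal/mol (the 2-pyridyl member): a difference of 0.4 kcal/mol, too close to call.

In free energy the reaction energy of the (methoxycarbonyl)methyl member is -58.9 kcal/mol and that of the 2-pyridyl member -60.7 kcal/mol: the 2-pyridyl member is lower in reaction energy by 1.8 kcal/mol.

Run the 2-pyridyl member's reaction forwards and the (methoxycarbonyl)methyl member's backwards, on paper: the energy of that exchange is the 2-pyridyl member's reaction energy less the (methoxycarbonyl)methyl member's.

From electronic energy to free energy, +19.7 kcal/mol is the shift of the (methoxycarbonyl)methyl member's reaction energy and +18.3 kcal/mol that of the 2-pyridyl member's; the difference between the two changes by 1.4 kcal/mol, from -0.4 kcal/mol to -1.8 kcal/mol.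

Within the class (434 counted pairs from 325 reactions), the median sizes are 17.2 kcal/mol for the shift of a reaction energy and 0.4 kcal/mol for the change of a difference; in eight pairs out of ten the change stays at 0.9 kcal/mol or less; for the 229 pairs that can be ranked in electronic energy, the ranking in free energy is the same in 205, reversed in none and too close to call in 24; the pairs counted for the class include this pair.

Looking ahead to the next pair of this class, the difference in electronic energy serves as the estimate in free energy, to within 0.9 kcal/mol eight times out of ten; in 205 of the 229 ranked pairs the lower member stays the same; a difference changes by 0.4 kcal/mol in the median, a reaction energy on its own shifts by 17.2 kcal/mol: at least twice as much; what is measured is the change of the kind of energy, not the error of the harmonic treatment.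

This pair: a change of 1.4 kcal/mol in the difference, outside the 0.9 kcal/mol that covers eight pairs in ten; in electronic energy no lower member can be named, while in free energy the 2-pyridyl member lies lower.

How often such an estimate holds was counted on some computed cases of the class; for further cases it may hold less often.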